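`CS[C:8](=[S:9])[O:2][CH2:6][CH2:5]c1ccccc1F`

Notes to self: one saddle point, several barrier numbers. Groups come first. C8 carries three things: a sulfur-bound methyl group, the doubly bonded sulfur S9 and the singly bonded oxygen O2. O2 is bonded to the methylene carbon C6, and C6 is bonded to C5. C5 holds H5 and a benzene ring with fluorine on the ring carbon next to the point of attachment. Reading along the chain gives S9, C8, O2, C6, C5, H5, so the sulfur and that hydrogen sit at opposite ends of it.

The whole change as drawn: `CS[C:8](=[S:9])[O:2][CH2:6][CH2:5]c1ccccc1F>>CS[C:8]([SH:9])=[O:2].Fc1ccccc1[CH:5]=[CH2:6]`. As drawn, from left to right, this step is a Chugaev elimination.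

H5-S9 forms, while H5-C5 and C6-O2 break. C5-C6 rises to a double bond. O2-C8 rises to a double bond as well, and C8-S9 drops to a single bond. At the transition state, the reacting atoms form a ring of six atoms.

Before any number, the open questions. How high is this saddle point? Counted from where? And how far does the figure move when the same geometries go to other levels?

What follows is electronic energy at ωB97M-V/def2-TZVP on geometries from B3LYP-D3(BJ)/def2-SVP in the gas phase wherever nothing else is named, with each barrier counted from the reactant at its lowest located minimum.

On that convention, the transition state sits at a 45.7 kcal/mol barrier in electronic energy above the reactant at its lowest located minimum at ωB97M-V/def2-TZVP//B3LYP-D3(BJ)/def2-SVP in the gas phase.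

Now the starting point. The reactant is one molecule, `CSC(=S)OCCc1ccccc1F`, and the path has a minimum at its reactant end, which is a starting point of its own. The calculation reports a 45.7 kcal/mol barrier in electronic energy above the minimum at the reactant end of the path at ωB97M-V/def2-TZVP//B3LYP-D3(BJ)/def2-SVP in the gas phase.

Next, the level. The geometries stay put, and only the energy evaluation changes. The barrier in electronic energy above the reactant at its lowest located minimum in the gas phase, always with the saddle point and the minima on both sides as optimised at B3LYP-D3(BJ)/def2-SVP, comes to 40.2 kcal/mol at B3LYP-D3(BJ)/def2-SVP, 38.3 kcal/mol at B3LYP-D3(BJ)/def2-TZVP, 49.6 kcal/mol at M06-2X/6-31G(d), 40.6 kcal/mol at PBE0-D3(BJ)/def2-TZVP and 45.7 kcal/mol at ωB97M-V/def2-TZVP.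

Take the shifts one at a time, each against the level that supplied the geometries. First, in electronic energy in the gas phase, the change from B3LYP-D3(BJ)/def2-SVP to B3LYP-D3(BJ)/def2-TZVP//B3LYP-D3(BJ)/def2-SVP lowers the barrier, counted from the reactant at its lowest located minimum, by 1.9 kcal/mol. Next, in electronic energy in the gas phase, the change from B3LYP-D3(BJ)/def2-SVP to M06-2X/6-31G(d)//B3LYP-D3(BJ)/def2-SVP raises the barrier, counted from the reactant at its lowest located minimum, by 9.4 kcal/mol. And then, in electronic energy in the gas phase, the change from B3LYP-D3(BJ)/def2-SVP to PBE0-D3(BJ)/def2-TZVP//B3LYP-D3(BJ)/def2-SVP moves the barrier, counted from the reactant at its lowest located minimum, by 0.4 kcal/mol, which counts as about the same.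

Where does the step lead? The two products are `CSC(=O)S` and `C=Cc1ccccc1F`. The step has a reaction energy in electronic energy between the minima at the two ends of the path at B3LYP-D3(BJ)/def2-SVP in the gas phase that comes to 6.3 kcal/mol. The step has a reaction energy in electronic energy between the minima at the two ends of the path at ωB97M-V/def2-TZVP//B3LYP-D3(BJ)/def2-SVP in the gas phase that comes to 7.5 kcal/mol.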